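In the reaction `c1ccc([N+:8](=[CH2:4])[O-:9])cc1.c1cc([C:6]#[CH:7])co1>>c1ccc([N:8]2[CH2:4][C:6](c3ccoc3)=[CH:7][O:9]2)cc1`, a phenyl group sits on N8 of the nitrone, next to both of its reacting ends, C4 and O9. C4 bears two hydrogens. The alkyne carries a furan ring on C6 and one hydrogen on C7. As drawn, from left to right, this step is a 1,3-dipolar cycloaddition of a nitrone to an alkyne. Two bonds form, C4-C6 and O9-C7, and C4-N8 drops to a single bond. The product `C1=C(c2ccoc2)CN(c2ccccc2)O1` contains a new five-membered ring, and the triple bond of the alkyne appears there as a double bond.

The forecaster assumed that both new bonds would form in one concerted, fairly synchronous event. The forecaster reasoned that the phenyl group on N8 and the unsubstituted C4 would add little cost, and that the alkyne would be only mildly activated. For the overall energy change, the forecaster reasoned that two new sigma bonds and the change from triple to double bond should release energy, and that lost conjugation of the nitrone with the phenyl ring should temper that release.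

A first figure needs a convention: the level is ωB97M-V/def2-TZVP//B3LYP-D3(BJ)/def2-SVP in the gas phase, the energies are given in electronic energy and a barrier is counted from the separated molecules, unless something else is named. On that footing the calculation gives an 11.4 kcal/mol barrier in electronic energy above the separated molecules at ωB97M-V/def2-TZVP//B3LYP-D3(BJ)/def2-SVP in the gas phase. As for the height of the climb, the blind forecast of 15.0 kcal/mol for the barrier in electronic energy above the separated molecules at ωB97M-V/def2-TZVP//B3LYP-D3(BJ)/def2-SVP in the gas phase was 3.6 kcal/mol too high.

The figures that come next all describe one and the same saddle point, and they differ in what is counted. Zero-point energy is the vibrational energy that a molecule keeps even in its lowest vibrational state. With that term included, the saddle point has a 12.5 kcal/mol barrier in electronic energy with zero-point energy above the separated molecules at ωB97M-V/def2-TZVP//B3LYP-D3(BJ)/def2-SVP in the gas phase. Next in the sequence is a 12.1 kcal/mol barrier in enthalpy above the separated molecules at ωB97M-V/def2-TZVP//B3LYP-D3(BJ)/def2-SVP in the gas phase. The step to free energy brings a 24.6 kcal/mol barrier in free energy (harmonic, 1 atm) above the separated molecules at ωB97M-V/def2-TZVP//B3LYP-D3(BJ)/def2-SVP in the gas phase. Treating the low modes differently yields a 26.0 kcal/mol barrier in free energy (low modes after Grimme, 1 atm) above the separated molecules at ωB97M-V/def2-TZVP//B3LYP-D3(BJ)/def2-SVP in the gas phase. A change of standard state turns the harmonic figure into a 22.7 kcal/mol barrier in free energy (harmonic, 1 M) above the separated molecules at ωB97M-V/def2-TZVP//B3LYP-D3(BJ)/def2-SVP in the gas phase. The same change applied to the Grimme treatment leaves a 24.1 kcal/mol barrier in free energy (low modes after Grimme, 1 M) above the separated molecules at ωB97M-V/def2-TZVP//B3LYP-D3(BJ)/def2-SVP in the gas phase.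

The zero can be moved as well. The two partners form a complex at the reactant end of the path, and this minimum is a starting point of its own. Taken from that minimum, the climb comes out as a 17.6 kcal/mol barrier in electronic energy above the complex of the two partners at ωB97M-V/def2-TZVP//B3LYP-D3(BJ)/def2-SVP in the gas phase. The free-energy count on this zero stands at a 19.3 kcal/mol barrier in free energy (low modes after Grimme, 1 M) above the complex of the two partners at ωB97M-V/def2-TZVP//B3LYP-D3(BJ)/def2-SVP in the gas phase.

The step then ends in the product. The path has a -45.4 kcal/mol reaction energy in electronic energy between the minima at the two ends of the path at ωB97M-V/def2-TZVP//B3LYP-D3(BJ)/def2-SVP in the gas phase. The geometry level has a -45.9 kcal/mol reaction energy in electronic energy between the minima at the two ends of the path at B3LYP-D3(BJ)/def2-SVP in the gas phase. The step has a -53.1 kcal/mol reaction energy in electronic energy between the separate, relaxed molecules of the two sides at ωB97M-V/def2-TZVP//B3LYP-D3(BJ)/def2-SVP in the gas phase. The blind forecast of -50.0 kcal/mol for the reaction energy in electronic energy between the separate, relaxed molecules of the two sides at ωB97M-V/def2-TZVP//B3LYP-D3(BJ)/def2-SVP in the gas phase was 3.1 kcal/mol too high.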